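Where between reactant and product does the transition state of this step lie?

The step as drawn: `C[C-:1]([CH:9]=[CH2:2])[N+:7](C1CCCC1)=[CH2:8]>>C[C:1]1=[CH:9][CH2:2][CH2:8][N:7]1C1CCCC1`.

As drawn, from left to right, this step is a 1,5-electrocyclisation of a C-vinyl azomethine ylide.

Reading the left side for my notes: C1 carries the formal negative charge, a methyl group, N7 and the vinyl group, whose carbons are C9 and C2. N7 carries the formal positive charge and a cyclopentyl group, and it is double-bonded to the methylene end, C8. The two carbons that have to meet are C8 and C2, both unsubstituted ends, with the cyclopentyl group sitting on the atom next door to C8 and the methyl group one atom further along. The product holds a five-membered ring with one nitrogen and no formal charges.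

So what has to change? C8-C2 forms. N7-C8 drops to a single bond, C9-C2 drops to a single bond, and C1-C9 rises to a double bond. Nothing in the drawing breaks outright. That leaves some open questions: how long is the new bond at the saddle point, how far has it come, and how do the neighbouring bonds stand at that moment?

Start with the distance. The optimised saddle point has C8-C2 at 2.48 Å at the transition state, and the closed ring ends up with C8-C2 at 1.54 Å at the product end of the path.

For the electronic side, the bond orders are of Wiberg's kind, in the IAO basis and the charges are IAO charges, at B3LYP-D3(BJ)/def2-SVP.

How far along is the new bond? C8-C2 has made 28% of its change in bond order at the transition state. In the calculation the saddle point has C8-C2 with a bond order of 0.42. And the bonds around it? Here the structure shows C1-C9 with a bond order of 1.46, N7-C8 with a bond order of 1.30 and C9-C2 with a bond order of 1.48.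

Does the charge on the two meeting carbons shift on the way up? For the methylene end the calculation has a charge of -0.34 e on C8 at the reactant end of the path and a charge of -0.28 e on C8 at the transition state. For the vinyl end it has a charge of -0.36 e on C2 at the reactant end of the path and a charge of -0.35 e on C2 at the transition state.

That settles the opening question: this is an early transition state. As for the course of the path, along the path the bonds change in one stage.

Now the energies, where unless something else is named, an energy here is an electronic energy at PBE0-D3(BJ)/def2-SVP on geometries from B3LYP-D3(BJ)/def2-SVP in the gas phase and a barrier is counted from the reactant at its lowest located minimum. How high is the climb? The ring closure needs a barrier that comes to 10.3 kcal/mol above the reactant at its lowest located minimum, in electronic energy at PBE0-D3(BJ)/def2-SVP//B3LYP-D3(BJ)/def2-SVP in the gas phase.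

And where does the step end? The ring closure finishes with a reaction energy that comes to -45.2 kcal/mol between the reactant and the product, each at its lowest located minimum, in electronic energy at PBE0-D3(BJ)/def2-SVP//B3LYP-D3(BJ)/def2-SVP in the gas phase.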